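`C=[C:9]([CH:8]=O)/[CH:6]=[C:4](\C)C=O`

Four atoms carry the whole change, C4, C6, C9 and C8, and at the saddle point these reacting atoms form a ring of four. What has to be known about them? Start with the drawn reactant `C=[C:9]([CH:8]=O)/[CH:6]=[C:4](\C)C=O`. C9 bears a terminal methylene group and the aldehyde carbon C8. C9 is joined to C6, and C6 is doubly bonded to C4, which holds a methyl group and an aldehyde group of its own.

Now the product `C=[C:9]=[CH:6][C:4](C)(C=O)[CH:8]=O`. The aldehyde carbon C8 stands on C4, which has become a carbon with four carbon neighbours. Along the way C4-C8 forms and C9-C8 breaks. The bond C9-C6 rises to a double bond, and C4-C6 drops to a single bond. C9 then has a double bond on each side, one to the methylene end and one to C6. The formyl group has moved from one end of the three-carbon chain C9, C6, C4 to the other.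

That much the structures tell. They are silent on the height of the barrier. How high is it, and how far does the answer depend on the level that is asked? The saddle point and the minima on both sides were optimised at B3LYP-D3(BJ)/def2-SVP in the gas phase; every other level is a single point on those structures. A convention is needed before any number: energies are given in electronic energy at B3LYP-D3(BJ)/def2-SVP in the gas phase, unless something else is named, and a barrier is counted from the minimum at the reactant end of the path.

What does each level return for the climb? In the calculation, keeping the structures of the saddle point and of the minima on both sides as B3LYP-D3(BJ)/def2-SVP gave them, the barrier in electronic energy above the minimum at the reactant end of the path in the gas phase is 66.9 kcal/mol at B3LYP-D3(BJ)/def2-SVP, 67.9 kcal/mol at B3LYP/def2-SVP and 69.0 kcal/mol at ωB97M-V/def2-TZVP.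

And what is left on either side of the path, reactant end against product end? At the geometry's own level the computation yields a reaction energy in electronic energy between the minima at the two ends of the path at B3LYP-D3(BJ)/def2-SVP in the gas phase that comes to 18.4 kcal/mol. Next comes a reaction energy in electronic energy between the minima at the two ends of the path at B3LYP/def2-SVP//B3LYP-D3(BJ)/def2-SVP in the gas phase that comes to 18.7 kcal/mol. The third level returns a reaction energy in electronic energy between the minima at the two ends of the path at ωB97M-V/def2-TZVP//B3LYP-D3(BJ)/def2-SVP in the gas phase that comes to 14.8 kcal/mol.

How does the barrier at the third level stand against the geometry's own? For this saddle point, going from B3LYP-D3(BJ)/def2-SVP to ωB97M-V/def2-TZVP//B3LYP-D3(BJ)/def2-SVP, in electronic energy in the gas phase, raises the barrier, counted from the minimum at the reactant end of the path, by 2.1 kcal/mol.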